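`Cc1cc(C)nc(N/C(=N/C#N)[N:2]2[CH2:1][CH2:7][N:5]([c:4]3cccc(C(F)(F)F)c3)[CH2:3][CH2:6]2)c1`

C6-C3-N5-C7-C1-N2 is the part that moves, a saturated ring closed by the bond from N2 back to C6. I draw the whole molecule now: `Cc1cc(C)nc(N/C(=N/C#N)[N:2]2[CH2:1][CH2:7][N:5]([c:4]3cccc(C(F)(F)F)c3)[CH2:3][CH2:6]2)c1`. No bond forms or breaks: this is a piperazine ring moving out of its chair. I look at what sits on that ring. N2 and N5 face each other across it. C3-C6 and C1-C7 join them as bridges of two methylene groups each. N2 carries the central carbon of a cyanoguanidine, and that carbon also holds an amino nitrogen leading to a dimethylpyridine. N5 carries C4, part of a benzene ring with a trifluoromethyl group at the meta position. A neural network potential named OrbMol v2 provided both energies and geometries. I put my questions down. What shape waits at the far end of the motion? How do the bonds around N2 and N5 change as the ring folds? Does the aryl group ride along or hold still? What does the climb cost, and where does the end point sit against the start? I take the shapes first. The ring starts as a chair and ends as a twist-boat. The sum of the three bond angles at N2 goes from about 360° in the chair to 360° at the saddle point and to about 360° in the twist-boat. The angle sum at N5 goes from about 345° in the chair to 345° at the saddle and to about 360° in the twist-boat. N5-C4 turns as well on the way. The potential was trained to match ωB97M-V in def2-TZVPD. Now I turn to the energies and set my scale. Barriers start from the first minimum, as gas-phase electronic energy. The path from the chair takes a climb of 7.8 kcal/mol to the saddle point. The barrier is that of one starting conformer. I also write down a return barrier of 6.4 kcal/mol. The second minimum sits 1.4 kcal/mol above the first. I close my notes with the limits of this path. Other ways out of this chair, and the other chair, were not computed.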